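`CCO[C:8]1=[CH:9][CH:2]=[CH:5][CH2:3][S:6]1>>CCO[C:8](/[CH:9]=[CH:2]\[CH:5]=[CH2:3])=[S:6]`

`COC(=O)[C:8]1=[CH:9][CH:2]=[CH:5][CH2:3][S:6]1>>COC(=O)[C:8](/[CH:9]=[CH:2]\[CH:5]=[CH2:3])=[S:6]`

Read from left to right, both reactions drawn here are of one class: each is a six-electron ring opening of a 2H-thiopyran, in which the bond from sulfur to the saturated ring carbon breaks, to an open-chain thiocarbonyl compound with a cis middle double bond.

Common to both reactions is a six-membered ring of one sulfur atom and five carbon atoms, with two conjugated carbon-carbon double bonds and one saturated ring carbon. Going round the ring, S6 is bonded to C8, C8 to C9 by a double bond, C9 to C2, C2 to C5 by a double bond, C5 to the methylene carbon C3, and C3 back to S6. In both the ethoxy member and the methoxycarbonyl member, S6-C3 breaks, and no bond forms between atoms that are unbonded in the reactant. S6-C8 rises to a double bond, C3-C5 rises to a double bond, and C2-C9 rises to a double bond. C9-C8 drops to a single bond, and C5-C2 drops to a single bond. The one group that is changed stands on C8: the ethoxy member has an ethoxy group joined through its oxygen, the methoxycarbonyl member a methoxycarbonyl group joined through its carbonyl carbon. C8 is one end of S6-C8 and stands next to S6, which loses its bond to C3. Each product is an open chain running from the methylene end C3 through C5, C2 and C9 to C8, which carries S6 as thiocarbonyl sulfur and keeps its group.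

Which barrier is the lower is said only for gaps over 1.0 kcal/mol; the barriers are given at B3LYP-D3(BJ)/def2-SVP, in the gas phase, all of them; the geometries come from B3LYP-D3(BJ)/def2-SVP for both kinds of energy, the harmonic frequencies from the same level; either member's barrier starts from the reactant at its lowest located minimum; 298.15 K and 1 atm, ideal gas, are the conditions of the free energies. For the ethoxy member the barrier in electronic energy is 17.7 kcal/mol, for the methoxycarbonyl member it is 28.5 kcal/mol: the ethoxy member has the lower barrier, by 10.8 kcal/mol. In free energy, the ethoxy member has a barrier of 16.8 kcal/mol and the methoxycarbonyl member one of 26.8 kcal/mol; the ethoxy member's is the lower by 10.0 kcal/mol. With the change of the kind of energy the ethoxy member's barrier moves by -0.9 kcal/mol and the methoxycarbonyl member's by -1.7 kcal/mol; taken as the methoxycarbonyl member's barrier less the ethoxy member's, the gap is +10.8 kcal/mol in electronic energy and +10.0 kcal/mol in free energy, a move of 0.8 kcal/mol. Over 263 counted pairs, made of 242 reactions of this class, by size, the median move is 1.6 kcal/mol for a barrier and 0.2 kcal/mol for a gap, and eight gaps of ten move by 0.7 kcal/mol or less; 160 of the pairs have a gap that is called in electronic energy: in free energy the order is kept in 150 of these, turned round in none and too close to call in 10; this pair is one of those counted. Should a further pair of this class come up, the gap in free energy is usually found within 0.7 kcal/mol of the gap in electronic energy; a barrier by itself moves by 1.6 kcal/mol in the median, at least twice as far as a gap (0.2 kcal/mol); the 0.7 kcal/mol comes from the spread of the gaps' moves and says nothing of the error of the harmonic treatment. Worked on this pair: a move of 0.8 kcal/mol, beyond the allowance of 0.7 kcal/mol; the ethoxy member has the lower barrier in electronic energy and in free energy alike: the order holds.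

How often such an estimate holds was counted on some computed cases of the class; for further cases it may hold less often.

With the geometries unchanged, a better level, ωB97M-V/def2-TZVP, gives electronic barriers of 26.1 kcal/mol for the ethoxy member and 35.8 kcal/mol for the methoxycarbonyl member.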